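Notes to self on the hydrogen shift in `Fc1cc(F)cc([C@@H:2]2[CH:5]=[CH:6][CH:4]=[CH:3]2)c1`. Start with what is drawn. C2 is the only saturated carbon of the five-membered ring. It carries H2 and the difluorophenyl group, and its two ring neighbours are C5 and C3. The ring holds two double bonds, C5-C6 and C4-C3, joined through the single bond C6-C4. In the product `Fc1cc(F)cc([C:2]2=[CH:5][CH:6]=[CH:4][CH2:3]2)c1` the hydrogen sits on C3, which is now the saturated ring carbon, and the aryl group stays on C2.

The bookkeeping of bonds is short. H2-C2 breaks and H2-C3 forms. Around the ring, C2-C5 rises to a double bond and C5-C6 drops to a single bond. Likewise C6-C4 rises to a double bond and C4-C3 drops to a single bond. The fluorines and the benzene ring take no part in the list of changing bonds.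

What would one expect from the structures alone? The forecaster reasoned that the hydrogen would cross from one carbon to its neighbour through a single cyclic arrangement of six electrons. It reasoned that nothing drawn points to an intermediate, so the path should run in one stage. The forecaster argued that the two carbons are of like character, so the loosening of the old bond to hydrogen and the tightening of the new one should go together. The forecaster pictured the hydrogen bridging the two carbons about evenly, and the saddle point was expected to be central. For the height, the forecaster thought that the aryl group on the migration origin could steady the delocalised saddle point and trim the usual barrier of this kind of ring shift. It reasoned that the fluorines would weaken this help but should leave it in place.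

Now the path itself. Conventions to keep straight: the level is B3LYP-D3(BJ)/def2-SVP in the gas phase and the energies are given in electronic energy, unless something else is named; a barrier is counted from the minimum at the reactant end of the path. Also, by bond order is meant the Wiberg bond order in the IAO basis.

The thing to watch is H2 between its two carbons. Where is the top of the profile? In the calculation, the transition state lies at 50% of the stretch of the path in which the bonds change. Looking at the hydrogen there, at 50% of the stretch of the path in which the bonds change the electronic energy at B3LYP-D3(BJ)/def2-SVP in the gas phase is 23.0 kcal/mol above the minimum at the reactant end of the path, with H2-C3 at 1.34 Å (bond order 0.40), H2-C2 at 1.29 Å (0.46). The climb comes out as a 23.0 kcal/mol barrier in electronic energy above the minimum at the reactant end of the path at B3LYP-D3(BJ)/def2-SVP in the gas phase. A single-point check on the same geometries yields a 24.2 kcal/mol barrier in electronic energy above the minimum at the reactant end of the path at ωB97M-V/def2-TZVP//B3LYP-D3(BJ)/def2-SVP in the gas phase.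

How do the two bonds to H2 pace themselves? For the old bond, H2-C2 reaches half of its change at 51% of the stretch of the path in which the bonds change. For the new bond, H2-C3 reaches half of its change at 54% of that stretch.

Next, look at H2 and its two carbons near the product end. There, at 96% of the stretch of the path in which the bonds change the electronic energy at B3LYP-D3(BJ)/def2-SVP in the gas phase is 2.2 kcal/mol above the minimum at the reactant end of the path, with H2-C3 at 1.13 Å (bond order 0.85), H2-C2 at 1.84 Å (0.04).

Finally the scorecard. On the height of the climb, the blind forecast of 26.0 kcal/mol for the barrier in electronic energy above the minimum at the reactant end of the path at B3LYP-D3(BJ)/def2-SVP in the gas phase was 3.0 kcal/mol too high. The blind forecast that the path would run in one stage holds: the path runs in one stage. As for where the saddle point sits, the forecast that the transition state would be central holds: judged by how far the bond changes have come, the transition state is central. Concerning the sequence of the two bonds to hydrogen, the forecast that the two bonds would change together along the path is left without a verdict here.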